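`C[SiH2:7][CH2:1]/[CH:4]=[CH:2]/c1ccc(F)cc1>>C[SiH2:7][C@H:2](c1ccc(F)cc1)[CH:4]=[CH2:1]`

`C[SiH2:7][CH2:1]/[CH:4]=[CH:2]/C1OCCO1>>C[SiH2:7][C@H:2](C1OCCO1)[CH:4]=[CH2:1]`

As drawn, from left to right, either reaction is a 1,3-silyl shift of an allylsilane.

The single change between the two structures is the group on C2: a 4-fluorophenyl ring in the 4-fluorophenyl member, a 1,3-dioxolan-2-yl ring in the 1,3-dioxolan-2-yl member. In the first, fluorine stands para to the ring's point of attachment. The second group is a five-membered ring of three carbons and two oxygens, attached through the carbon between the two oxygens.

Everything else is shared. Si7 carries one methyl group and two hydrogens and is bonded to the methylene carbon C1. C1 is bonded to C4, and C4 is double-bonded to C2, drawn trans. Each reactant is an allylsilane.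

Bond changes, the same for both: Si7-C2 forms and Si7-C1 breaks. C1-C4 rises to a double bond, and C4-C2 drops to a single bond.

Position of the changed group: directly on C2, an atom that gains a bond to silicon. It is attached to neither Si7 nor C1.

No atom is lost or added, so each product is an isomer of its reactant. In the products, C1 and C4 form a terminal vinyl group, and C2 is a stereocentre, drawn in one configuration, carrying hydrogen, Si7, C4 and the changed group.

The barriers are told at B3LYP-D3(BJ)/def2-SVP, in the gas phase, all of them; no structure is optimised anew for the other kind of energy: geometries and harmonic frequencies are those of B3LYP-D3(BJ)/def2-SVP; gaps of 1.0 kcal/mol or less are left uncalled; the zero of both barriers is the reactant at its lowest located minimum; the free energies are for 298.15 K, each molecule taken as an ideal gas at 1 atm.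

The barriers in electronic energy are 47.9 kcal/mol for the 4-fluorophenyl member and 51.2 kcal/mol for the 1,3-dioxolan-2-yl member, a gap of 3.3 kcal/mol with the 4-fluorophenyl member as the lower.

In free energy one finds a barrier of 48.2 kcal/mol for the 4-fluorophenyl member and of 50.9 kcal/mol for the 1,3-dioxolan-2-yl member; the 4-fluorophenyl member's is the lower by 2.7 kcal/mol.

Going from electronic energy to free energy, the barrier of the 4-fluorophenyl member moves by +0.3 kcal/mol, that of the 1,3-dioxolan-2-yl member by -0.3 kcal/mol; the gap, the 1,3-dioxolan-2-yl member's barrier less the 4-fluorophenyl member's, goes from +3.3 kcal/mol to +2.7 kcal/mol: a move of 0.6 kcal/mol.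

Across 245 counted pairs of 186 reactions in this class, the sizes of the moves have these medians: 0.4 kcal/mol for a barrier, 0.3 kcal/mol for a gap; for eight of ten gaps the move is 0.6 kcal/mol or less; the order that is called in electronic energy, in 158 pairs, stands in free energy in 145, is turned round in none and is too close to call in 13; this pair is among those counted.

With a further pair of the class in view, the gap in free energy is estimated as the gap in electronic energy, plus or minus 0.6 kcal/mol in eight cases of ten; a barrier by itself moves by 0.4 kcal/mol in the median, more than a gap (0.3 kcal/mol) but less than twice as far; these numbers are on the change of the kind of energy alone, not on how true the harmonic treatment is.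

For this pair the gap's move is 0.6 kcal/mol: within the 0.6 kcal/mol of eight in ten; the pair's order holds: the 4-fluorophenyl member has the lower barrier in electronic energy and in free energy.

How often such an estimate holds was counted on some computed cases of the class; for further cases it may hold less often.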